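The bonds to be made in `Fc1ccc(/[CH:3]=[S+:8]/[O-:2])cc1.FC(F)(F)[C:5]#[CH:6]>>Fc1ccc([C@@H:3]2[S:8][O:2][CH:6]=[C:5]2C(F)(F)F)cc1` are C3-C5 and O2-C6, and no bond is broken outright. The step drawn here, read from left to right, is a 1,3-dipolar cycloaddition of a sulfine (a thiocarbonyl oxide) to an alkyne. This sulfine has two forms, and this step starts from the one with the larger group on carbon across from the oxygen; its barrier and reaction energy count from that form alone.

The sulfine carbon C3 bears one hydrogen and a para-fluorophenyl ring, and it is doubly bonded to S8. S8 carries a formal plus charge, and O2, its other neighbour, carries a formal minus charge. The alkyne has two different ends: C6 bears a hydrogen, and C5 bears a trifluoromethyl group. C3, the carbon end of the sulfine, is joined to C5, the alkyne carbon with the trifluoromethyl group, and O2, the oxygen end, is joined to the hydrogen-bearing C6. C3-S8 drops to a single bond. C5-C6, drawn triple in the alkyne, is drawn double in the product. Both formal charges are gone from the product as drawn. At the saddle point the reacting atoms form a ring of five atoms. The product is a neutral five-membered ring made of C3, S8, O2, C6 and C5, with sulfur and oxygen as neighbours. C3 is a stereocentre in the product, carrying its hydrogen, the aryl ring, S8 and C5, and it is drawn as one mirror-image form.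

Every barrier here is an electronic energy at B3LYP-D3(BJ)/def2-SVP; barriers are heights above the separated molecules; a solvent model enters by single points alone, on the geometries optimised in the gas phase. From the gas phase to a conductor-like polarizable continuum model of acetonitrile this step's barrier goes from 4.2 kcal/mol to 7.5 kcal/mol, and the shift is +3.3 kcal/mol. Looking at all 695 counted steps of this class, eight of ten shifts lie from +1.5 kcal/mol to +4.2 kcal/mol, around a median of +3.1 kcal/mol; this step, itself counted, lies within that span. As for a further step of this class, the class's rule gives that step's barrier in the conductor-like model of acetonitrile as the one in the gas phase plus 3.1 kcal/mol, the margin being 1.6 kcal/mol, the farthest that the span runs from its median; such a margin leaves the continuum model's own error aside; more than half of the median shift is margin here (1.6 kcal/mol of 3.1 kcal/mol): the direction carries to a further step, the size much less so. Taking this step as the case, 4.2 kcal/mol plus 3.1 kcal/mol is 7.3 kcal/mol; in the conductor-like model of acetonitrile the calculation finds 7.5 kcal/mol, a distance of 0.2 kcal/mol, inside the margin; had nothing been added, 3.3 kcal/mol would lie between the two. Oxidised sulfur needs a larger basis than def2-SVP. B3LYP-D3(BJ)/def2-SVP puts this step's gas-phase barrier too low: on the same geometries ωB97M-V/def2-TZVP gives 14.2 kcal/mol.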